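`CO[C:1]1=[CH:3][C@H:9](N(C)C(C)=O)[C:7]1=O>>CO[C:1](/[CH:3]=[CH:9]/N(C)C(C)=O)=[C:7]=O`

`CO[C:1]1=[CH:3][C@@H:9](F)[C:7]1=O>>CO[C:1](/[CH:3]=[CH:9]/F)=[C:7]=O`

One class holds both reactions shown: taken from left to right as drawn, either one is an electrocyclic ring opening of a cyclobutenone to a vinylketene.

Same in both reactions: on the left-hand side stands a four-membered ring carrying a methoxy group and a ketone oxygen. Its atoms run C1, C3, C9, C7 and back to C1, with the methoxy group on C1, a double bond between C1 and C3, the carbonyl at C7, and one hydrogen on C9. On the right-hand side the ring is open: a chain with the ketene oxygen on C7, the methoxy group on C1, and C3 and C9 at the vinyl end. C7-C9 breaks. C7-C1 rises to a double bond, C3-C9 rises to a double bond, and C1-C3 drops to a single bond.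

The one changed group is on C9. In the acetyl(methyl)amino member, C9 carries an amide nitrogen bearing a methyl and an acetyl; in the fluoro member, C9 carries a fluorine atom. On the left-hand side the group sits directly on an atom whose bonds change, the ring carbon shared by C7-C9 and C3-C9. On the right-hand side it stands on C9 at the end of the chain, two bonds from C1 and three from C7.

Structures are not part of the comparison: reactants and products are the gas-phase ones in both media; a reaction energy is, for both members, the difference between the reactant and the product, each at its lowest located minimum, left-hand side subtracted from right-hand side; two reaction energies within 1.0 kcal/mol of each other are too close to call; otherwise the more negative one is named as the lower; what is compared throughout is the electronic reaction energy at B3LYP-D3(BJ)/def2-SVP.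

In the gas phase, 5.0 kcal/mol is computed as the reaction energy of the acetyl(methyl)amino member, 11.1 kcal/mol as that of the fluoro member, so that the acetyl(methyl)amino member lies 6.1 kcal/mol lower.

In a conductor-like polarizable continuum model of toluene the reaction energy of the acetyl(methyl)amino member is 5.8 kcal/mol and that of the fluoro member 12.0 kcal/mol; the acetyl(methyl)amino member's reaction energy is the lower of the two, by 6.2 kcal/mol.

The difference, the fluoro member's reaction energy less the acetyl(methyl)amino member's, is itself a reaction energy: that of a formal exchange, the fluoro member's reaction run forwards and the acetyl(methyl)amino member's run backwards.

From the gas phase to the conductor-like model of toluene, +0.8 kcal/mol is the shift of the acetyl(methyl)amino member's reaction energy and +0.9 kcal/mol that of the fluoro member's; that takes the difference from +6.1 kcal/mol to +6.2 kcal/mol: a change of 0.1 kcal/mol.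

For 275 pairs from 256 reactions of the class, the median shift of a reaction energy is 1.0 kcal/mol in size, the median change of a difference 0.3 kcal/mol; eight in ten differences change by 0.5 kcal/mol or less; for the 198 pairs that can be ranked in the gas phase, the ranking in the conductor-like model of toluene is the same in 188, reversed in none and too close to call in 10; this pair was itself counted.

For one more pair from the class, the difference in the conductor-like model of toluene can be put equal to the one in the gas phase, a rule that is off by 0.5 kcal/mol or less eight times out of ten; the ranking is kept in 188 of 198 ranked pairs; single reaction energies are shifted at least twice as much, 1.0 kcal/mol against 0.3 kcal/mol in the median; agreement between the two settings is counted; the accuracy of the continuum model is a separate matter.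

Held against that rule, this pair's difference changes by 0.1 kcal/mol, within the rule's 0.5 kcal/mol; in the gas phase as in the conductor-like model of toluene, the lower reaction energy belongs to the acetyl(methyl)amino member.

How often such an estimate holds was counted on some computed cases of the class; for further cases it may hold less often.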